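I start with what is drawn. The reactant is `CC[C@@H](C)C#N`, with labels `C[C@@H:8]([C:6]#[N:7])[CH2:2][CH3:9]`. C8 is the stereocentre. It carries a methyl group, the cyano group made of C6 and N7, and an ethyl arm made of C2 and C9. H9 sits on C9, the terminal carbon of that arm. No other group stands on C9.

The products are `[CH2:9]=[CH2:2]` and `C[CH:8]=[C:6]=[NH:7]`. I go through the bonds. N7-H9 forms. C9-H9 breaks. C2-C8 breaks. C9-C2 rises to a double bond. C8-C6 rises to a double bond. C6-N7 drops to a double bond. I count the reacting atoms: H9, C9, C2, C8, C6, N7. That is a ring of six atoms at the transition state.

What would one expect from the structures alone? The forecaster reasoned that the hydrogen leaves an unactivated methyl carbon, so its bond should be strong. It thought the cyano nitrogen a poor taker of hydrogen, since the triple bond would have to give up a pi bond. The forecaster judged the cumulated product costly beside a nitrile, so it expected a strongly endothermic step and a costly barrier. The methyl group on C8 was expected to help only marginally. The forecaster inferred from the endothermic step that the transition state should be late. It reasoned that stretching C2-C8 would prepare C9 to release its hydrogen, so C2-C8 should change before C9-H9. It expected a single transition state with no intermediate, so the path should run in one stage.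

Now I walk the path. I fix my conventions before any number: energies are given in electronic energy at B3LYP-D3(BJ)/def2-SVP in the gas phase, unless something else is named, and a barrier is counted from the minimum at the reactant end of the path. Also, the bond orders are of Wiberg's kind, in the IAO basis.

I stop in the middle of the stretch and look at where H9 stands between C9 and N7, and at the gap between C2 and C8. This level gives the following: at 50% of the stretch of the path in which the bonds change the energy at B3LYP-D3(BJ)/def2-SVP is 56.5 kcal/mol, with N7-H9 at 1.56 Å (bond order 0.17), C9-H9 at 1.14 Å (0.74), C2-C8 at 2.26 Å (0.62).

Where does the transition state lie? At this level the transition state comes at 63% of the stretch of the path in which the bonds change. On its position: the blind forecast that the transition state would be late holds: this is a late transition state.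

How high is the top? The calculation gives a 64.8 kcal/mol barrier in electronic energy above the minimum at the reactant end of the path at B3LYP-D3(BJ)/def2-SVP in the gas phase, and beside it a 72.6 kcal/mol barrier in electronic energy above the minimum at the reactant end of the path at ωB97M-V/def2-TZVP//B3LYP-D3(BJ)/def2-SVP in the gas phase. On the height: the blind forecast of 66.0 kcal/mol for the barrier in electronic energy above the minimum at the reactant end of the path at B3LYP-D3(BJ)/def2-SVP in the gas phase came out 1.2 kcal/mol too high, which counts as a hit.

Do the two breaking bonds go one after the other? At this level C2-C8 reaches half of its change at 57% of the stretch of the path in which the bonds change, and C9-H9 reaches half of its change at 59% of that stretch. At the top, C2-C8 and C9-H9 are about equally far along at the transition state. On the sequence: the blind forecast that C2-C8 would change before C9-H9 along the path stays open: the calculation does not settle it.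

Next I look at the product end. I check whom H9 belongs to there, and how the two fragments stand apart. The calculation finds that at 98% of the stretch of the path in which the bonds change the energy at B3LYP-D3(BJ)/def2-SVP is 55.5 kcal/mol, with N7-H9 at 1.04 Å (bond order 0.81), C9-H9 at 2.01 Å (0.06), C2-C8 at 2.66 Å (0.06).

What remains is the shape of the whole path: the blind forecast that the path would run in one stage holds: the path runs in one stage.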